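`C[Si](C)(C)C[C:6]1=[CH:5][CH2:1][N:2]=[N:9][C@H:4]1C>>C[Si](C)(C)C/[C:6](=[CH:4]/C)[CH:5]=[CH2:1].[N:9]#[N:2]`

`C[C@@H:4]1[N:9]=[N:2][CH2:1][CH:5]=[C:6]1Br>>C/[CH:4]=[C:6](/Br)[CH:5]=[CH2:1].[N:9]#[N:2]`

Taken from left to right as drawn, the one reaction is a retro-Diels-Alder loss of dinitrogen from a 3,6-dihydropyridazine to a diene and so is the other.

Both the (trimethylsilyl)methyl member and the bromo member start from the same six-membered ring, which runs C4, N9, N2, C1, C5, C6, with a nitrogen-nitrogen double bond between N2 and N9, a carbon-carbon double bond between C5 and C6, and a methyl group on C4. On the right-hand side of each reaction stand two molecules: dinitrogen, built from N2 and N9, and an open-chain diene whose chain runs C1, C5, C6, C4. Two bonds break: C4-N9 and C1-N2. The ring is gone on the right-hand side. C4-C6 rises to a double bond, C5-C1 rises to a double bond, C6-C5 drops to a single bond, and N2-N9 rises to a triple bond. The one group that is changed sits on C6: a (trimethylsilyl)methyl group in the (trimethylsilyl)methyl member, a bromine atom in the bromo member. On the left-hand side, C6 is next to C4, which loses its bond to N9, and C6 is itself an atom whose bonds to C4 and C5 change. On the right-hand side, the group sits on that same atom, an inner carbon of the diene between C4 and C5.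

One definition serves both members: right-hand side less left-hand side, taken between the separate, relaxed molecules of the two sides; structures are not part of the comparison: reactants and products are the gas-phase ones in both media; the level B3LYP-D3(BJ)/def2-SVP and electronic energy are common to the four reaction energies; a difference of 1.0 kcal/mol or less is too close to call; above that, the lower reaction energy is the more negative or less positive one.

In the gas phase the reaction energy of the (trimethylsilyl)methyl member is -29.3 kcal/mol and that of the bromo member -31.2 kcal/mol: the bromo member is lower in reaction energy by 1.9 kcal/mol.

The (trimethylsilyl)methyl member has a reaction energy of -25.9 kcal/mol in a conductor-like polarizable continuum model of acetonitrile, the bromo member one of -28.5 kcal/mol: the bromo member is lower in reaction energy by 2.6 kcal/mol.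

The bromo member's reaction energy less the (trimethylsilyl)methyl member's equals the energy of an exchange on paper, in which the bromo member's reaction runs forwards and the (trimethylsilyl)methyl member's backwards.

Putting the conductor-like model of acetonitrile in place of the gas phase shifts the (trimethylsilyl)methyl member's reaction energy by +3.4 kcal/mol and the bromo member's by +2.7 kcal/mol; that takes the difference from -1.9 kcal/mol to -2.6 kcal/mol: a change of 0.7 kcal/mol.

For this class the count runs over 315 pairs, which draw on 253 reactions: by size, reaction energies shift by 3.2 kcal/mol in the median and differences change by 0.4 kcal/mol; eight in ten differences change by no more than 0.8 kcal/mol; 240 pairs can be ranked in the gas phase, and in the conductor-like model of acetonitrile the ranking is unchanged in 221, reversed in 1 and lost, as too close, in 18; that count includes this pair.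

For a pair of the class that was not counted, carry the difference in the gas phase over unchanged; eight times out of ten the difference in the conductor-like model of acetonitrile lies within 0.8 kcal/mol of that; of the 240 ranked pairs the ranking survives in 221; single reaction energies are shifted at least twice as much, 3.2 kcal/mol against 0.4 kcal/mol in the median; the counts compare one setting with the other and give no verdict on the continuum model.

This pair: a change of 0.7 kcal/mol in the difference, within the 0.8 kcal/mol that covers eight pairs in ten; the bromo member stays the lower member, in the gas phase and in the conductor-like model of acetonitrile.

How often such an estimate holds was counted on some computed cases of the class; for further cases it may hold less often.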